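In `COC(=O)[C:1]#[N+:9][N-:5]C` an ester group sits on C1 and a methyl group on N5, with N9 between those two atoms. In `O=[N+]([O-])c1ccc([N:8]=[C:3]=O)cc1` the nitro-bearing aryl ring sits on N8, and next to N8 stands C3, the carbon that also carries the oxygen. The product of the two is `COC(=O)[c:1]1[n:9][n:5](C)[c:3](=O)[n:8]1-c1ccc([N+](=O)[O-])cc1`. It holds a five-membered ring of two carbons and three nitrogens, and the ester group, the methyl group and the aryl ring all stay on it. To reach it, C1-N8 and N5-C3 form, C1-N9 drops from a triple to a double bond, and N8-C3 drops to a single bond. As drawn, from left to right, this step is a 1,3-dipolar cycloaddition of a nitrile imine to an isocyanate.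

How high is the climb from these partners to the saddle point that joins them? How far do the quoted values spread when the kind of energy and the zero of the count change? A convention comes first: unless something else is named, barriers are counted from the separated molecules and given in electronic energy, in the gas phase, at ωB97M-V/def2-TZVP//B3LYP-D3(BJ)/def2-SVP. On that footing the calculation arrives at a 6.0 kcal/mol barrier above the separated molecules, in electronic energy at ωB97M-V/def2-TZVP//B3LYP-D3(BJ)/def2-SVP in the gas phase.

This bare electronic value is the bottom rung of a ladder of kinds of energy. Next comes a 6.9 kcal/mol barrier above the separated molecules, in electronic energy with zero-point energy at ωB97M-V/def2-TZVP//B3LYP-D3(BJ)/def2-SVP in the gas phase, then a 6.7 kcal/mol barrier above the separated molecules, in enthalpy at ωB97M-V/def2-TZVP//B3LYP-D3(BJ)/def2-SVP in the gas phase. The following rung is free energy, where the step has a 19.6 kcal/mol barrier above the separated molecules, in free energy (harmonic, 1 atm) at ωB97M-V/def2-TZVP//B3LYP-D3(BJ)/def2-SVP in the gas phase. The treatment of low modes after Grimme gives each vibration an entropy between that of a harmonic oscillator and that of a free rotor, closer to the rotor the softer the vibration, while zero-point energy and enthalpy stay harmonic. With that treatment the step has a 20.9 kcal/mol barrier above the separated molecules, in free energy (low modes after Grimme, 1 atm) at ωB97M-V/def2-TZVP//B3LYP-D3(BJ)/def2-SVP in the gas phase. The other standard state brings a 17.7 kcal/mol barrier above the separated molecules, in free energy (harmonic, 1 M) at ωB97M-V/def2-TZVP//B3LYP-D3(BJ)/def2-SVP in the gas phase and a 19.0 kcal/mol barrier above the separated molecules, in free energy (low modes after Grimme, 1 M) at ωB97M-V/def2-TZVP//B3LYP-D3(BJ)/def2-SVP in the gas phase.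

The second question concerns the zero. The two partners also form a complex, and that minimum stands at the reactant end of the path. Counted from it, the calculation places the saddle point at a 16.0 kcal/mol barrier above the complex of the two partners, in electronic energy at ωB97M-V/def2-TZVP//B3LYP-D3(BJ)/def2-SVP in the gas phase. The same complex serves as the zero for a 16.2 kcal/mol barrier above the complex of the two partners, in free energy (harmonic, 1 atm) at ωB97M-V/def2-TZVP//B3LYP-D3(BJ)/def2-SVP in the gas phase. How far apart do the two zeros lie? Counted from the complex of the two partners the barrier in electronic energy at B3LYP-D3(BJ)/def2-SVP in the gas phase is 13.5 kcal/mol higher than counted from the separated molecules. The depth of the complex is no sharp number here: in a double-zeta basis close partners borrow each other's basis functions, and that lowers both the complex and the transition state by a few kcal/mol against the separated molecules.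

The path ends at the ring. The step has a reaction energy that comes to -61.2 kcal/mol between the minima at the two ends of the path, in electronic energy at B3LYP-D3(BJ)/def2-SVP in the gas phase. The same step has a reaction energy that comes to -68.4 kcal/mol between the minima at the two ends of the path, in electronic energy at ωB97M-V/def2-TZVP//B3LYP-D3(BJ)/def2-SVP in the gas phase.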